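I take the reaction as drawn: `C#[C:1][CH2:5][NH:3][C:4](N)=O>>[NH:3]=[CH2:5].C#[C:1][C:4](N)=O`.

The forecaster thought of a four-center fragmentation on seeing these structures. I read the atoms one by one. C1 is the inner carbon of the triple bond. C1 carries C5, a methylene carbon, and C5 is bonded to N3. N3 is bonded to C4, the carbonyl carbon, which also carries an amino group. On the right stand two separate molecules. C4-C1 forms. C5-C1 breaks. N3-C4 breaks. C5-N3 rises to a double bond. The four atoms C1, C5, N3 and C4 make up the ring of the transition state.

The forecaster reasoned that orbital overlap along such a ring would be poor. The forecaster argued that the alkyne would offer little delocalization in the ring. It assumed that the amide nitrogen and the carbonyl oxygen would add some push and pull. It reasoned, mistakenly, that the lone pair on N3 should help expel C4 as the imine formed; that lone pair is placed to help expel C1 from C5 instead. The forecaster judged these effects too weak against the four-center geometry. It concluded that this geometry would set the barrier.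

The forecaster reasoned that the two fragments would be held together by weak contacts alone. It thought that the new bonds would stabilize the system only once the reorganization had run its course. It concluded that the transition state would be central. The forecaster expected N3-C4 to be stretched past a normal single bond. It expected C4-C1 to be still long, and the longer of the two.

I turn to the calculation. What moves at the top of the path? The calculation finds a single imaginary frequency of 325i cm-1. C4-C1 makes up 86% of the stretching of the three forming and breaking bonds in the imaginary mode.

I take the new bond now. The path ends with a C4-C1 distance of 1.47 Å at the product end of the path. The optimised structure has a C4-C1 distance of 2.27 Å at the transition state. The forecast of 2.05 Å for C4-C1 came out 0.22 Å too short.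

Next comes the bond that C4 leaves. I set an N3-C4 distance of 1.39 Å at the reactant end of the path beside an N3-C4 distance of 1.54 Å at the transition state. The forecast of 1.85 Å for N3-C4 came out 0.31 Å too long.

The third bond is the one to the methylene carbon. I read a C5-C1 distance of 1.47 Å at the reactant end of the path, and then a C5-C1 distance of 2.70 Å at the transition state.

How far has each bond come? By bond order is meant the Wiberg bond order in the IAO basis, by charge the IAO charge, at B3LYP-D3(BJ)/def2-SVP. The computed values are a C4-C1 bond order of 0.28 at the transition state, an N3-C4 bond order of 0.77 and a C5-C1 bond order of 0.09. The remaining bond of the ring has a C5-N3 bond order of 1.76. C4-C1 stands at 28% of its change in bond order. N3-C4 stands at 32% of its change in bond order. C5-C1 stands at 91% of its change in bond order. The three forming and breaking bonds have made 50% of their change in bond order on average. The blind forecast that the transition state would be central holds: the transition state is central.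

I commit to that and ask about the sequence. Along the path C5-C1 changes before C4-C1, and along the path C5-C1 changes before N3-C4. The path runs in one stage.

Now one atom of the ring. I place C1 with a charge of -0.04 e at the reactant end of the path beside C1 with a charge of -0.41 e at the transition state.

That leaves the height of the climb. I fix the terms here: energies are given in electronic energy at ωB97M-V/def2-TZVP//B3LYP-D3(BJ)/def2-SVP in the gas phase, unless something else is named, and a barrier is counted from the minimum at the reactant end of the path. The two fragments come with a 30.6 kcal/mol reaction energy in electronic energy between the minima at the two ends of the path at ωB97M-V/def2-TZVP//B3LYP-D3(BJ)/def2-SVP in the gas phase. Keeping the structures of the saddle point and of the minima on both sides as B3LYP-D3(BJ)/def2-SVP gave them, the barrier in electronic energy above the minimum at the reactant end of the path in the gas phase is 92.1 kcal/mol at B3LYP-D3(BJ)/def2-SVP, 93.0 kcal/mol at M06-2X/def2-TZVP and 91.5 kcal/mol at ωB97M-V/def2-TZVP. The blind forecast of 78.0 kcal/mol for the barrier in electronic energy above the minimum at the reactant end of the path at ωB97M-V/def2-TZVP//B3LYP-D3(BJ)/def2-SVP in the gas phase came out 13.5 kcal/mol too low.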